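`C[C@@H:2]1[O:1][C:5](=O)[CH2:8][CH:7]=[C:9]1Cc1ccccc1`

Two bonds to break, C8-C5 and C2-O1, in `C[C@@H:2]1[O:1][C:5](=O)[CH2:8][CH:7]=[C:9]1Cc1ccccc1>>C/[CH:2]=[C:9](/Cc1ccccc1)[CH:7]=[CH2:8].O=[C:5]=[O:1]`. The step drawn here, read from left to right, is a retro-hetero-Diels-Alder loss of carbon dioxide from a 3,6-dihydro-2-pyranone to a diene.

The reactant, `C[C@@H:2]1[O:1][C:5](=O)[CH2:8][CH:7]=[C:9]1Cc1ccccc1`, is a six-membered cyclic ester carrying a methyl group and a benzyl group. In ring order: O1 is bonded to the carbonyl carbon C5, C5 to the methylene carbon C8, C8 to C7, C7 by a double bond to C9, C9 to C2, and C2 back to O1. C2 carries the methyl group and one hydrogen and is drawn as a stereocentre. C9 carries the benzyl group, C7 has one hydrogen, and C8 has two.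

The right-hand side has two molecules. One is carbon dioxide, `O=[C:5]=[O:1]`, where C5 is bonded to O1 and to its carbonyl oxygen. The other is the open-chain diene `C/[CH:2]=[C:9](/Cc1ccccc1)[CH:7]=[CH2:8]`, whose four-carbon unit runs C2, C9, C7, C8.

No pair of atoms that starts unbonded ends up bonded. O1-C5 rises to a double bond. C8-C7 rises to a double bond, and C8 is the methylene end of the diene. C9-C2 also rises to a double bond, while C7-C9 drops to a single bond. The methyl group on C2 and the benzyl group on C9 are drawn on opposite sides of C9-C2, and C2 is now a doubly bonded carbon with one hydrogen.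

All energies are electronic energies in the gas phase; the geometries come from B3LYP-D3(BJ)/def2-SVP and stay the same at both levels; a reaction energy is the difference between the separate, relaxed molecules of the two sides. The reaction energy of this step is 5.3 kcal/mol at B3LYP-D3(BJ)/def2-SVP, -0.8 kcal/mol at B3LYP-D3(BJ)/def2-TZVP: the reaction energy shifts by -6.1 kcal/mol; the two levels give the reaction energy opposite signs. Over 492 counted steps of this class, the shift has its median at -6.4 kcal/mol; -7.1 kcal/mol to -5.9 kcal/mol holds eight of ten; this step, one of those counted, lies inside that span. As to a further step of the class, the class's rule gives that step's reaction energy at B3LYP-D3(BJ)/def2-TZVP as the one at B3LYP-D3(BJ)/def2-SVP less 6.4 kcal/mol; 0.7 kcal/mol is the margin, as far as that span reaches from the median; the margin is on the shift between the two levels alone, not on how accurate either level is. Applied to this step, the rule turns 5.3 kcal/mol into -1.1 kcal/mol (less 6.4 kcal/mol); at B3LYP-D3(BJ)/def2-TZVP the calculation gives -0.8 kcal/mol, 0.3 kcal/mol away, inside the margin. On the same geometries ωB97M-V/def2-TZVP gives this step a reaction energy of +5.7 kcal/mol. Whether the step is uphill or downhill therefore depends on the level.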